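Phenyl member: `c1ccc([CH2:6]/[CH:9]=[CH:5]\[CH:1]=[CH2:7])cc1>>c1ccc(/[CH:6]=[CH:9]/[CH:5]=[CH:1]\[CH3:7])cc1`

Trifluoromethyl member: `FC(F)(F)[CH2:6]/[CH:9]=[CH:5]\[CH:1]=[CH2:7]>>FC(F)(F)/[CH:6]=[CH:9]/[CH:5]=[CH:1]\[CH3:7]`

Read from left to right, both reactions drawn here are of one class: each is a [1,5]-sigmatropic hydrogen shift.

What stays the same in both reactions is the chain of five carbons, C6, C9, C5, C1 and C7, and the hydrogen H6 that passes along it. In each reactant, C7 is a terminal methylene end double-bonded to C1, C1 is singly bonded to C5, C5 is double-bonded to C9, and C9 is joined to C6, a saturated carbon that carries H6, one further hydrogen and the varied group. Each reactant is an open-chain conjugated diene with this substituted methylene carbon at one end. In both reactions H6-C7 forms and H6-C6 breaks. Along the chain, C6-C9 rises to a double bond and C5-C1 rises to a double bond, while C9-C5 drops to a single bond and C1-C7 drops to a single bond. The one group changed from one member to the other stands on C6: a phenyl ring in the phenyl member, a trifluoromethyl group in the trifluoromethyl member. It is attached directly to a reacting atom, the carbon whose bond to H6 breaks. The products are again open-chain conjugated dienes: C7 has become a methyl end, and C6, now doubly bonded, carries one hydrogen and the varied group.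

Every barrier below is computed at B3LYP-D3(BJ)/def2-SVP in the gas phase; one set of geometries, from B3LYP-D3(BJ)/def2-SVP, serves both kinds of energy, and the harmonic frequencies come from there too; both members' barriers are counted from the reactant at its lowest located minimum; two barriers that lie 1.0 kcal/mol or less apart count as too close to call; the free energies are for 298.15 K, each molecule taken as an ideal gas at 1 atm.

In electronic energy the calculation gives 31.1 kcal/mol for the phenyl member and 35.4 kcal/mol for the trifluoromethyl member; the phenyl member's is the lower by 4.3 kcal/mol.

In free energy, the phenyl member has a barrier of 29.9 kcal/mol and the trifluoromethyl member one of 33.7 kcal/mol: the two lie 3.8 kcal/mol apart, and the phenyl member has the lower barrier.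

The phenyl member's barrier moves by -1.2 kcal/mol from electronic energy to free energy, the trifluoromethyl member's by -1.7 kcal/mol: the gap (the trifluoromethyl member's barrier less the phenyl member's) goes from +4.3 kcal/mol to +3.8 kcal/mol and so moves by 0.5 kcal/mol.

With 155 pairs of 114 reactions of this class counted, the same change of the kind of energy moves a barrier by 1.7 kcal/mol in the median and a pair's gap by 0.3 kcal/mol, sizes without sign; eight of ten gaps move by 0.7 kcal/mol or less; counted over the 61 pairs whose gap is called in electronic energy: the same order in free energy in 56, the other order in none, too close to call in 5; this pair is one of those counted.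

When a further pair of the class is taken up, the gap in free energy is usually found within 0.7 kcal/mol of the gap in electronic energy; against a gap's 0.3 kcal/mol, a barrier's own median move is 1.7 kcal/mol: twice as much or more; what is counted is what the change of the kind of energy does to a pair's gap, not the error of the harmonic treatment.

This pair's own move of the gap, 0.5 kcal/mol, lies within the 0.7 kcal/mol that covers eight cases of ten; the phenyl member has the lower barrier in electronic energy and in free energy alike: the order holds.

How often such an estimate holds was counted on some computed cases of the class; for further cases it may hold less often.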